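Begin with what sits on the reacting atoms in the step as drawn: `OC[C@H]1O[C@@H](c2n[nH]c3c([S@:7]([CH2:3][CH:1]=[CH2:6])=[O:2])nc(O)nc23)[C@H](O)[C@@H]1O>>[S:7]([O:2][CH2:6][CH:1]=[CH2:3])c1c2c(nc(O)n1)c(n[nH]2)[C@@H]1O[C@H](CO)[C@@H](O)[C@H]1O`. In the reactant, S7 carries O2, the methylene carbon C3 and a fused heteroaryl group. C3 is joined to C1, and C1 is double-bonded to the terminal carbon C6. The fused group also carries a hydroxyl group and a five-membered ring with one oxygen. The reaction is a [2,3]-sigmatropic shift of an allyl sulfoxide.

One bond forms, C6-O2, and one breaks, C3-S7. S7-O2 drops to a single bond. C6-C1 drops to a single bond, and C1-C3 turns into a double bond. In the product, O2 sits between S7 and C6.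

What should the structures mean for the barrier? The forecaster reasoned that the electron-poor fused group could stabilise S7 as that sulfur gains electron density. It reasoned that this should put the barrier at or slightly below that of simple aryl allyl sulfoxides. The forecaster thought that contacts from the ring hydroxyl or the pyrazole hydrogen to O2 in the reactant could add a little. For the geometry, the forecaster expected a stretched C3-S7 bond at the saddle point, since bonds to sulfur should remain long in a structure of this kind. It expected C6-O2 to be clearly longer there than in the product.

Now the calculated structures. The reactant has C3-S7 measuring 1.83 Å at the reactant end, and the product has C6-O2 measuring 1.46 Å at the end of the path. How far apart are these atoms at the saddle point? The optimised structure has lengths of 2.04 Å for C6-O2 and 2.41 Å for C3-S7 at the transition state. On the oxygen side, the forecast of 2.10 Å for C6-O2 is 0.06 Å longer than the calculated value. The forecast of 2.38 Å for C3-S7 is 0.03 Å shorter than the calculated value.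

GFN2-xTB provided the Wiberg bond orders. The two bonds that form and break appear as C6-O2 with a bond order of 0.31 at the saddle point and C3-S7 with a bond order of 0.36. The allyl carbons show C1-C3 with a bond order of 1.48 and C6-C1 with a bond order of 1.47, and the sulfur-oxygen link shows S7-O2 with a bond order of 1.59.

How high is the climb to that structure? A neural network potential named OrbMol v2 supplied both energies and geometries. Gas-phase electronic energy is meant, measured from the minimum on the reactant side, unless noted. The calculation arrives at a barrier of 23.8 kcal/mol. The blind guess of 21.0 kcal/mol for the barrier lies 2.8 kcal/mol under the calculated value. For the step as a whole, the calculation finds a -0.8 kcal/mol reaction energy, between the path's two minima. The barrier is that of one initial conformer. The potential imitates ωB97M-V with def2-TZVPD. The energy of the saddle point was lowered by three tenths of a kcal/mol, to agree with DFT on like steps. The sign of the gas-phase reaction energy is no guide to solution, where an allylic sulfoxide is as a rule favoured over its sulfenate, though less so with an electron-poor ring on sulfur.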